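`CS[C:9](=[S:5])[O:7][CH2:2][CH2:4]C=O`

As drawn, the groups at the reacting atoms are these: C9 carries a methylthio group, the doubly bonded sulfur S5 and the oxygen O7, and O7 leads through the methylene carbon C2 to C4, which bears a formyl group, the hydrogen H4 and a second hydrogen. The reaction reads `CS[C:9](=[S:5])[O:7][CH2:2][CH2:4]C=O>>CS[C:9]([SH:5])=[O:7].O=C[CH:4]=[CH2:2]`. As drawn, from left to right, this step is a Chugaev elimination.

The reactant `CS[C:9](=[S:5])[O:7][CH2:2][CH2:4]C=O` is one open chain with no ring in it: the methylthio group, the thiocarbonyl carbon C9, the oxygen O7, then the two-carbon link C2 and C4, ending in the formyl group. C2 is bonded to O7 and bears two hydrogens. C4 is bonded to C2 and to the formyl carbon. Neither the methylthio group nor the formyl group has a bond on the list of those that change; each stays on its carbon from one side of the reaction to the other. Two bonds break and one forms: H4-C4 breaks, C2-O7 breaks, and H4-S5 forms, so the hydrogen H4 passes from carbon to sulfur and the chain parts into two molecules. The C9-S5 bond drops to a single bond. At the saddle point the reacting atoms H4, S5, C9, O7, C2 and C4 form a ring of six atoms. In `CS[C:9](=[O:7])[SH:5]`, C9 now bears a double bond to O7, and S5 bears the former H4. In `[CH2:2]=[CH:4]C=O`, C4 and C2 are joined by a new double bond, and C2 is a terminal methylene.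

Geometries from B3LYP-D3(BJ)/def2-SVP; on them electronic energies in the gas phase, barriers from the reactant at its lowest located minimum. From B3LYP-D3(BJ)/def2-SVP to B3LYP-D3(BJ)/def2-TZVP this step's barrier goes from 35.1 kcal/mol to 33.5 kcal/mol: by -1.6 kcal/mol. For that change the class's median is -1.6 kcal/mol over 105 steps computed alike; eight of ten lie between -2.3 kcal/mol and -1.0 kcal/mol; this step lies inside that span. What to allow for on a next step of this class computed alike: 0.7 kcal/mol around the barrier at B3LYP-D3(BJ)/def2-SVP with the class's median added, as in eight of ten or more of these steps. For this step the sum is 33.5 kcal/mol and the barrier at B3LYP-D3(BJ)/def2-TZVP 33.5 kcal/mol: 0.0 kcal/mol apart, within the allowance; without the median added the miss is 1.6 kcal/mol; this step is one of the 105 steps counted.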